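Read off the drawings first. The reactants are `CO[C:1]([O:2][CH2:7][C:4](Cl)=[CH2:3])=[CH2:5]` for the chloro member and `CO[C:1]([O:2][CH2:7][C:4](C#N)=[CH2:3])=[CH2:5]` for the cyano member. In both, C1 carries a methoxy group, is double-bonded to the methylene end C5 and is singly bonded to O2. O2 is bonded to the methylene C7, and C7 is bonded to C4, which is double-bonded to the methylene end C3. C5-C3 forms and O2-C7 breaks, and the reacting atoms C5, C1, O2, C7, C4 and C3 make a ring of six atoms, a chair in both transition states. The one change is the group on C4: chlorine in one member, cyano in the other. C4 is neither end of the forming bond nor of the breaking one. It sits next to C3, which takes the new bond, and next to C7, which is losing O2.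

The forecaster reasoned that C7-C4-C3 would become a delocalised allyl-like fragment in the transition state. A group on C4 that accepts pi density should then stabilise the transition state more than the starting alkene, and that should lower the barrier. The forecaster expected the cyano group to do exactly this as a strong pi acceptor, and it expected C3 to become more electrophilic toward C5. The forecaster thought chlorine would withdraw through the sigma framework but give lone-pair density back, so its net effect on the fragment should be small. The forecaster concluded that the cyano member would have the lower barrier, and it guessed a figure for the gap.

What follows is electronic energy at ωB97M-V/def2-TZVP on geometries from B3LYP-D3(BJ)/def2-SVP in the gas phase wherever nothing else is named, with each barrier counted from the reactant at its lowest located minimum. The blind forecast that the cyano member would have the lower barrier holds: the barrier in electronic energy above the reactant at its lowest located minimum at ωB97M-V/def2-TZVP//B3LYP-D3(BJ)/def2-SVP in the gas phase for the chloro member, 25.4 kcal/mol, is higher than that for the cyano member, 20.9 kcal/mol. The size of the gap: the blind forecast of 2.0 kcal/mol for the gap by which the cyano member would lie below the other, both barriers taken in electronic energy above the reactant at its lowest located minimum at ωB97M-V/def2-TZVP//B3LYP-D3(BJ)/def2-SVP in the gas phase, came out 2.5 kcal/mol too small. Side by side, the barrier in electronic energy above the reactant at its lowest located minimum at ωB97M-V/def2-TZVP//B3LYP-D3(BJ)/def2-SVP in the gas phase of the cyano member lies 4.5 kcal/mol below that of the chloro member.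

Now into the transition states. Charges are IAO charges and bond orders are Wiberg bond orders in the IAO basis, at B3LYP-D3(BJ)/def2-SVP. The group stands on C4, next to C3. The next bond to ask about is C5-C3. For this bond, the share of its change in bond order that C5-C3 has made at the transition state of the chloro member, 30%, is smaller than that at the transition state of the cyano member, 36%. The other bond to ask about is O2-C7, and here the share of its change in bond order that O2-C7 has made at the transition state of the chloro member, 43%, is larger than that at the transition state of the cyano member, 35%. At the transition state of the cyano member, C5-C3 and O2-C7 are about equally far along. The transition state is early in both members.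

Turning to the atoms on either side of C4, the charge on C3 at the transition state of the chloro member, -0.23 e, is more negative than that at the transition state of the cyano member, -0.20 e. At the other neighbour of C4, the charge on C7 at the transition state of the chloro member, -0.11 e, is more negative than that at the transition state of the cyano member, -0.08 e. C5 and O2 are the two ring atoms bonded to C1. The two members are about the same in the charge on C5 and the charge on O2, all at the transition state.

The step ends at `[CH2:7]=[C:4](Cl)[CH2:3][CH2:5][C:1](=[O:2])OC` and `[CH2:7]=[C:4](C#N)[CH2:3][CH2:5][C:1](=[O:2])OC`, with C1 now double-bonded to O2 as the carbon of an ester group, C4 double-bonded to C7, and C1-C5 and C3-C4 now single bonds. For the step as drawn, the reaction energy in electronic energy between the separate, relaxed molecules of the two sides at ωB97M-V/def2-TZVP//B3LYP-D3(BJ)/def2-SVP in the gas phase for the cyano member, -38.7 kcal/mol, is lower than that for the chloro member, -37.6 kcal/mol. Finally, the barrier in electronic energy above the reactant at its lowest located minimum at B3LYP-D3(BJ)/def2-SVP in the gas phase for the chloro member, 21.3 kcal/mol, is higher than that for the cyano member, 17.9 kcal/mol.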